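How high is the barrier of `CN1[CH2:5][CH:7]=[C:4](c2cccnc2)[CH2:6]1>>Cn1[cH:5][cH:7][c:4](-c2cccnc2)[cH:6]1.[H][H]`, and how close does a forecast from the structures alone come?

Start with what the forecaster had in front of it: the drawn structures and the list of bonds that change, and no number of the calculation. Read the left side first. It is a five-membered ring with a methyl group on the nitrogen. The two ring carbons flanking that nitrogen, C5 and C6, are saturated, and each carries a hydrogen that leaves: H5 on C5 and H6 on C6. Between them lie C7 and C4, joined by the double bond, and C4 bears a pyridine ring. Now read across to the right side. H5-H6 forms, and H5-C5 and C6-H6 break. C5-C7 rises to a double bond, C4-C6 rises to a double bond, and C7-C4 drops to a single bond.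

The step drawn here, read from left to right, is a loss of dihydrogen from a five-membered ring (a 1,4-elimination across the ring).

From here the forecaster had only reasoning to go on. The forecaster argued that two strong carbon-hydrogen bonds would have to be largely broken before the developing hydrogen-hydrogen bond and the new ring could pay back. The forecaster thought the nitrogen lone pair should lower the barrier somewhat by delocalizing into the forming ring. The forecaster assumed the pyridyl group on C4 should neither help nor hinder strongly. From these costs and gains the forecaster reasoned toward a figure for the barrier. For the geometry, the forecaster expected both carbon-hydrogen bonds to be stretched considerably and about equally. The forecaster inferred that the distance between the two hydrogens would have contracted toward that of the final molecule without reaching it. The forecaster concluded that the transition state should be central, with bond breaking and bond forming both well developed.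

Now let us turn to the calculation, taking the energies first. Unless something else is named, an energy here is an electronic energy at B3LYP-D3(BJ)/def2-TZVP on geometries from B3LYP-D3(BJ)/def2-SVP in the gas phase, and a barrier is counted from the reactant at its lowest located minimum. For the step as a whole, the calculation yields a reaction energy of 3.2 kcal/mol in electronic energy between the separate, relaxed molecules of the two sides at B3LYP-D3(BJ)/def2-TZVP//B3LYP-D3(BJ)/def2-SVP in the gas phase. The climb itself comes out as a barrier of 46.5 kcal/mol in electronic energy above the reactant at its lowest located minimum at B3LYP-D3(BJ)/def2-TZVP//B3LYP-D3(BJ)/def2-SVP in the gas phase. The blind forecast of 44.0 kcal/mol for the barrier in electronic energy above the reactant at its lowest located minimum at B3LYP-D3(BJ)/def2-TZVP//B3LYP-D3(BJ)/def2-SVP in the gas phase was 2.5 kcal/mol too low.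

Next, look at the two hydrogens as they meet. Their new bond ends with an H5-H6 distance of 0.76 Å at the product end of the path. On the way there stands an H5-H6 distance of 1.12 Å at the transition state. The forecast of 0.98 Å for H5-H6 was 0.14 Å too short.

Then take the bonds that stretch, one ring carbon at a time. The optimised structures show a C6-H6 distance of 1.12 Å at the reactant end of the path and a C6-H6 distance of 1.49 Å at the transition state. The forecast of 1.47 Å for C6-H6 was 0.02 Å too short, which counts as a hit. On the other ring carbon we find an H5-C5 distance of 1.12 Å at the reactant end of the path and an H5-C5 distance of 1.51 Å at the transition state. H5-C5 at the transition state, 1.51 Å, and C6-H6, 1.49 Å, are about the same.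

Lengths are one view of the step, and electrons give another. Charges are IAO charges and bond orders are Wiberg bond orders in the IAO basis, at B3LYP-D3(BJ)/def2-SVP. Follow the two leaving hydrogens through their charges. The calculation assigns H5 with a charge of 0.10 e at the reactant end of the path and H5 with a charge of -0.02 e at the transition state. Its partner carries H6 with a charge of 0.09 e at the reactant end of the path and H6 with a charge of -0.02 e at the transition state.

Bond orders tell us how far each change has come. The three bonds that form and break stand as H5-H6 with a bond order of 0.39, H5-C5 with a bond order of 0.47 and C6-H6 with a bond order of 0.49. Inside the ring we have C5-C7 with a bond order of 1.22, C4-C6 with a bond order of 1.17 and C7-C4 with a bond order of 1.58. H5-H6 stands at 39% of its change in bond order. H5-C5 and C6-H6 are about equally far along at the transition state. The path runs in one stage, and along the path H5-C5 and C6-H6 change together. On average the three forming and breaking bonds stand at 45% of their change in bond order at the transition state, with a synchronicity of 0.94 at the transition state.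

That leaves the look of the transition state. The blind forecast that the transition state would be central holds: the transition state is central.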